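Which bonds change in each of the two reactions drawn below, and what does the calculation find for each?

`C[CH:4]=[O:7]` and `C[C@@H:12](N)O` are the starting structures of the first reaction, and `NC(N)[NH:3][CH3:6]` and `[NH:5]=[CH2:11]` are those of the second reaction.

Take the aldehyde of the first reaction. C4 carries a methyl group and one hydrogen, and it is joined to O7 by a double bond. O7 holds no hydrogen at the start. The partner of the aldehyde is built round C12, which bears a methyl group, an amino group, a hydroxyl group and the hydrogen H12. These are four different groups, and the drawing marks C12 as a stereocentre.

Here H12 moves from C12 to O7: the bond C12-H12 breaks and the bond H12-O7 forms. The new bond C12-C4 forms in the same step, and C4-O7 drops to a single bond. The drawn product is `C[C@H:4]([OH:7])[C@:12](C)(N)O`. At its end, O7 is a hydroxyl oxygen holding the former H12. C4 carries its methyl group, its hydrogen, O7 and C12. C12 carries its methyl group, its amino group, its hydroxyl group and C4, and no hydrogen is left on it. What was absent at the start is the carbon-carbon link between C4 and C12, a hydroxyl group on C4 and a stereocentre at C4; the carbon-oxygen double bond is gone. The methyl groups, the amino group and the hydroxyl group of the partner stay as drawn. The reacting atoms are C4, O7, H12 and C12, and at the transition state they form a ring of four atoms.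

Turn now to the second reaction. Its starting amine has a central carbon with one hydrogen and two amino groups. That central carbon is joined to N3, and N3 holds one hydrogen and the methyl group C6. The partner of the amine has two heavy atoms, N5 and C11, joined by a double bond; N5 carries one hydrogen and C11 carries two.

Here the methyl group C6 moves from N3 to N5: the bond C6-N3 breaks and the bond C6-N5 forms. The bond C11-N3 forms in the same step, and C11-N5 drops to a single bond. The drawn product is `NC(N)[NH:3][CH2:11][NH:5][CH3:6]`. At its end, C11 is a methylene group between N3 and N5. N5 holds its hydrogen and the methyl group C6, and N3 holds its hydrogen, the central carbon and C11. What was absent at the start is the chain of N3, C11 and N5; the carbon-nitrogen double bond is gone. The central carbon, its hydrogen and its two amino groups stay as drawn, and every hydrogen stays on the atom that held it. The reacting atoms are N3, C6, N5 and C11, and at the transition state they form a ring of four atoms.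

The two drawings share a plan. In each, a double bond to oxygen or nitrogen ends as a single bond, a new bond reaches the carbon of that double bond, and a group moves to the other end of the double bond from the atom that makes the new bond. In each, two bonds form and one breaks. They part in the atoms: a carbon-oxygen double bond in one drawing and a carbon-nitrogen double bond in the other, a new carbon-carbon bond in one and a new carbon-nitrogen bond in the other, a moving hydrogen in one and a moving methyl group in the other.

In the drawing of the aldehyde and its partner, the hydrogens sit on the two methyl groups, on C4, on C12, on the amino group and on the hydroxyl group. In the drawing of the amine and its partner, they sit on the two amino groups, the central carbon, N3, C6, N5 and C11.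

On the two drawings side by side, one or more of the bonds that form or break in the first reaction end at a hydrogen atom, in the second reaction none does; both start from two molecules and end as one; the two are paired because their electronic barriers lie within 5.0 kcal/mol, their heavy atoms within three, they share no molecule and are not of one class.

The level is ωB97M-V/def2-TZVP on geometries from B3LYP-D3(BJ)/def2-SVP in the gas phase throughout; each barrier is counted from the separated molecules. Temperature 298.15 K; zero-point and thermal terms from a frequency calculation at B3LYP-D3(BJ)/def2-SVP.

The barrier of the first reaction, kind by kind, in kcal/mol: 76.8 (electronic energy), 75.4 (with zero-point energy), 74.8 (enthalpy), 87.0 (free energy, harmonic, 1 atm), 85.7 (free energy, low modes after Grimme, 1 M).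

From electronic energy to free energy, the second reaction's barrier in kcal/mol reads 75.8 (electronic energy), 76.2 (zero-point energy added), 75.4 (enthalpy), 87.5 (free energy, harmonic, 1 atm), 85.9 (free energy, low modes after Grimme, 1 M).

From 1 atm to 1 M both free-energy barriers fall by 1.9 kcal/mol at 298.15 K (RT ln 24.46): in each reaction two molecules become one saddle point. What is left of the last step once the standard state is set aside, about +0.5 in the first reaction and about +0.2 kcal/mol in the second, is the low modes' treatment after Grimme.

In electronic energy and in free energy (low modes after Grimme, 1 M) alike the two barriers lie within 1.0 kcal/mol of each other. Step by step, the first reaction's barrier less the second's changes by -1.8 with zero-point energy, by +0.2 on the way to enthalpy, by +0.1 on the way to free energy and by +0.3 kcal/mol in the last step: together -1.2 kcal/mol, from +1.0 kcal/mol in electronic energy to -0.2 kcal/mol in free energy (low modes after Grimme, 1 M); a plus raises the first reaction's barrier against the second's. The largest of the four parts is that of zero-point energy; in 57 of every 100 pairs of this kind (a hydrogen at the changing bonds in one reaction alone; both from two molecules to one) chosen as this one is, computed alike, in which one step leads at all, the same step leads. With zero-point energy the first reaction's barrier changes by -1.4 and the second reaction's by +0.4 kcal/mol: the lower step is the first reaction's.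

In the drawing of the aldehyde's partner, the bond C12-H12 sits on the carbon that also bears the methyl group, the amino group and the hydroxyl group.

As drawn, the first reaction starts with eleven bonds to hydrogen, the second with twelve. Above 2,500 cm-1 the first reaction has eleven modes in the two separate molecules and ten at the saddle point, the second twelve and twelve; in both the first count equals the number of bonds to hydrogen atoms; in the first reaction one bond to hydrogen breaks, C12-H12, and one such mode is missing at the saddle point; in the second reaction none breaks and none is missing. Of the two zero-point steps the modes above 2,500 cm-1 give -4.2 in the first reaction and +0.3 kcal/mol in the second, the lower in the first reaction; all other modes together give +2.8 in the first and +0.1 kcal/mol in the second. In this pair, as in 67 of 100 of its kind, the lower zero-point step is that of the reaction with a hydrogen among the atoms whose bonds form or break; here every pair of the kind is counted, whichever step leads, and only the two zero-point steps are compared. In the first reaction one stretch of a bond to hydrogen, a mode above 2,500 cm-1, is there in the two separate molecules and not at the saddle point: that of the bond that breaks; its zero-point energy comes off the barrier; all other modes together close again 2.7 kcal/mol of the gap of 4.5 kcal/mol that the modes above 2,500 cm-1 put between the two zero-point steps.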